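The ring of atoms in which the bonds change is a ring of four reacting atoms at the saddle point of this step, drawn here as `O=[C:1](C[CH:4](O)[CH:3]=O)[OH:6]>>O=[C:1]1C[CH:4]1O.O=[CH:3][OH:6]`. The steps of one class all share one pattern of changing bonds between the same elements; in this step a carbon-carbon bond forms, a carbon-oxygen bond forms, a carbon-carbon bond breaks and a carbon-oxygen bond breaks; the members are steps that start from one molecule, taken from two public data sets and computed anew. For the class it counts which bonds change and which of them share an atom, nothing else in the molecule; no member has more than 10 non-hydrogen atoms.

What is the starting molecule? It is an open chain of four carbons with a carboxylic acid at one end and an aldehyde at the other. C1 is the acid carbon, bearing a carbonyl oxygen and the hydroxyl oxygen O6, which carries a hydrogen. A methylene group links C1 to C4. C4 bears a hydroxyl group and a hydrogen, and it is bonded to the aldehyde carbon C3, which bears a carbonyl oxygen and a hydrogen.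

Which atoms make up the ring, and what happens to each of its sides? The ring runs through C1, C4, C3 and O6. C4-C1 forms, C4-C3 breaks, C3-O6 forms and C1-O6 breaks, so forming and breaking bonds alternate around it.

What comes out? The one molecule gives two. The first product, `O=[C:1]1C[CH:4]1O`, is a cyclopropanone, a three-membered ring of carbons; C1 is its carbonyl carbon and C4 bears the hydroxyl group. The second, `O=[CH:3][OH:6]`, is formic acid, where C3 now bears O6 with its hydrogen beside the carbonyl oxygen.

The two barriers told here count from the minimum at the reactant end of the path; in this class one molecule passes through the saddle point; all at B3LYP-D3(BJ)/def2-SVP, geometries and harmonic frequencies too, as an ideal gas at 298.15 K and 1 atm. A free energy of activation holds more than the electronic barrier: the changes in zero-point energy and thermal enthalpy, and the entropy change times minus the temperature. This step has an electronic barrier of 99.0 kcal/mol; in free energy it stands at 97.1 kcal/mol: a correction of -1.9 kcal/mol. In the 92 steps counted for this class the median correction is -4.9 kcal/mol, four in five from -6.5 kcal/mol to -2.4 kcal/mol; this step's correction lies over that range. To estimate a further step of this class, take 4.9 kcal/mol off its electronic barrier and expect to be within 2.5 kcal/mol, as for at least four in five counted steps. The rule's answer for this step is 94.1 kcal/mol, the calculated barrier 97.1 kcal/mol; they part by 3.0 kcal/mol: outside the margin.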